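`N#C[C:1]1=[CH:6][C@@H:11]2[CH:7]=[CH:4][C@@:10]1(Cl)[CH2:3][CH2:9]2>>N#C[c:1]1[c:10](Cl)[cH:4][cH:7][cH:11][cH:6]1.[CH2:9]=[CH2:3]`

`N#C[C:1]1=[CH:6][C@H:11]2[CH:7]=[CH:4][C@:10]1(c1ccccc1)[CH2:3][CH2:9]2>>N#C[c:1]1[c:10](-c2ccccc2)[cH:4][cH:7][cH:11][cH:6]1.[CH2:9]=[CH2:3]`

One class holds both reactions shown: taken from left to right as drawn, either one is a retro-Diels-Alder loss of an alkene from a bicyclooctadiene to an arene.

Same in both, the chloro member and the phenyl member: the carbon skeleton, the cyano group on C1, and the labels on the reacting atoms. Left-hand side: one bicyclic molecule, two bridgehead carbons linked by three two-carbon bridges. The bridgeheads are C10 and C11. C10 is bonded to C1, C4 and C3; C11 is bonded to C6, C7 and C9. Right-hand side: two molecules, an arene and ethene. The arene ring runs through C1, C10, C4, C7, C11 and C6.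

Gone on the right: C10-C3 and C11-C9, the two bonds that break. No new pair of atoms is joined. C9-C3, single on the left, rises to a double bond and is the ethene. C10-C4, C10-C1, C7-C11 and C11-C6, single on the left, gain double-bond character as arene ring bonds. C4-C7 and C6-C1 are drawn double on the left and as arene ring bonds on the right.

The one change: a chloro group in the chloro member, a phenyl group in the phenyl member, on C10 each time. On the left that group stands on a bridgehead, directly on an atom whose bond breaks, C10-C3. On the right it stands on the arene carbon C10, next to C1, which bears the cyano group.

The same structures, those optimised at B3LYP-D3(BJ)/def2-SVP, are used at both levels; two reaction energies within 1.0 kcal/mol of each other are too close to call; otherwise the more negative one is named as the lower; gas phase and electronic energy are common to the four reaction energies; right-hand side less left-hand side, taken between the separate, relaxed molecules of the two sides: that is either member's reaction energy.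

The reaction energies at B3LYP/def2-SVP are -8.3 kcal/mol (the chloro member) and -12.8 kcal/mol (the phenyl member): a difference of 4.5 kcal/mol, and the phenyl member lies lower.

At B3LYP-D3(BJ)/def2-SVP the reaction energy of the chloro member is -0.5 kcal/mol and that of the phenyl member -4.0 kcal/mol: a difference of 3.5 kcal/mol, and the phenyl member lies lower.

The difference, the phenyl member's reaction energy less the chloro member's, is itself a reaction energy: that of a formal exchange, the phenyl member's reaction run forwards and the chloro member's run backwards.

Between B3LYP/def2-SVP and B3LYP-D3(BJ)/def2-SVP the shifts in reaction energy are +7.8 kcal/mol for the chloro member, +8.8 kcal/mol for the phenyl member; with its sign, the difference is -4.5 kcal/mol before and -3.5 kcal/mol after the change, 1.0 kcal/mol apart.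

In this class, where 130 pairs of 110 reactions are counted, this change of level shifts a reaction energy by 8.3 kcal/mol and the difference within a pair by 0.2 kcal/mol, median sizes; in eight pairs out of ten the difference changes by at most 1.0 kcal/mol; a lower member can be named at B3LYP/def2-SVP in 65 pairs: at B3LYP-D3(BJ)/def2-SVP the same member is lower in 61, the other in none, and the call is too close in 4; the pairs counted for the class include this pair.

Given a further pair from this class, the difference at B3LYP/def2-SVP serves as the estimate at B3LYP-D3(BJ)/def2-SVP, to within 1.0 kcal/mol eight times out of ten; the lower member stays the lower in 61 of 65 pairs that can be ranked; for a single reaction energy the median shift is 8.3 kcal/mol: at least twice a difference's 0.2 kcal/mol; agreement between the two settings is counted; the accuracy of either level is a separate matter.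

The rule, applied to this pair, misses by 1.0 kcal/mol, within the 1.0 kcal/mol allowed; and the phenyl member keeps the lower reaction energy from B3LYP/def2-SVP to B3LYP-D3(BJ)/def2-SVP.

How often such an estimate holds was counted on some computed cases of the class; for further cases it may hold less often.

The reaction energies are better taken from ωB97M-V/def2-TZVP, which on the same geometries gives +3.5 kcal/mol for the chloro member and +0.5 kcal/mol for the phenyl member. In electronic energy the step for the chloro member is therefore uphill, not downhill.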